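`CO[C@H:2]1[C:3](=O)[CH:5]=[C:8]1Cc1ccccc1`

Look at the ring before anything else, class, and at what each carbon carries. The reactant is a four-membered ring of C2, C3, C5 and C8. C2 carries a methoxy group and a hydrogen, C3 is the carbonyl carbon, C5 carries a hydrogen, and C8 carries a benzyl group. C5 and C8 share the ring's double bond, and C2 sits between C8 and the carbonyl carbon C3.

Here is the step as drawn: `CO[C@H:2]1[C:3](=O)[CH:5]=[C:8]1Cc1ccccc1>>CO/[CH:2]=[C:8](/Cc1ccccc1)[CH:5]=[C:3]=O`.

As drawn, from left to right, this step is an electrocyclic ring opening of a cyclobutenone to a vinylketene.

Compare the two sides, and you can list the changes yourself. C3-C2 breaks, C3-C5 rises to a double bond, C8-C2 rises to a double bond, and C5-C8 drops to a single bond. The methoxy group stays on C2, the benzyl group stays on C8, and the oxygen stays on C3.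

The saddle point and the minima on both sides were optimised at B3LYP-D3(BJ)/def2-SVP, and every other level you meet today is a single point on those geometries. Two questions are open. How high is the barrier? And how far does that number differ from one level to the next?

The level is B3LYP-D3(BJ)/def2-SVP in the gas phase and the energies are given in electronic energy, unless something else is named; a barrier is counted from the reactant at its lowest located minimum.

Start where the geometries were found: the calculation finds a 36.4 kcal/mol barrier in electronic energy above the reactant at its lowest located minimum at B3LYP-D3(BJ)/def2-SVP in the gas phase. Changing the basis set alone brings you to a 34.1 kcal/mol barrier in electronic energy above the reactant at its lowest located minimum at B3LYP-D3(BJ)/def2-TZVP//B3LYP-D3(BJ)/def2-SVP in the gas phase. What about a different functional? Its first entry here is a 39.4 kcal/mol barrier in electronic energy above the reactant at its lowest located minimum at M06-2X/6-31G(d)//B3LYP-D3(BJ)/def2-SVP in the gas phase. With a different basis set, that same functional has a 37.8 kcal/mol barrier in electronic energy above the reactant at its lowest located minimum at M06-2X/def2-TZVP//B3LYP-D3(BJ)/def2-SVP in the gas phase. Two levels remain, and the first of them comes out at a 37.0 kcal/mol barrier in electronic energy above the reactant at its lowest located minimum at PBE0-D3(BJ)/def2-TZVP//B3LYP-D3(BJ)/def2-SVP in the gas phase. The last one in the row gives a 38.5 kcal/mol barrier in electronic energy above the reactant at its lowest located minimum at ωB97M-V/def2-TZVP//B3LYP-D3(BJ)/def2-SVP in the gas phase.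

Now turn from the saddle point to the two ends of the step. What separates the ring from the open chain? On the geometries' own level, the computed value is a -5.8 kcal/mol reaction energy in electronic energy between the separate, relaxed molecules of the two sides at B3LYP-D3(BJ)/def2-SVP in the gas phase. The basis-set change gives a -7.2 kcal/mol reaction energy in electronic energy between the separate, relaxed molecules of the two sides at B3LYP-D3(BJ)/def2-TZVP//B3LYP-D3(BJ)/def2-SVP in the gas phase. The next pair of levels starts with a -2.4 kcal/mol reaction energy in electronic energy between the separate, relaxed molecules of the two sides at M06-2X/6-31G(d)//B3LYP-D3(BJ)/def2-SVP in the gas phase. Its partner has a -5.2 kcal/mol reaction energy in electronic energy between the separate, relaxed molecules of the two sides at M06-2X/def2-TZVP//B3LYP-D3(BJ)/def2-SVP in the gas phase. Then comes a -2.3 kcal/mol reaction energy in electronic energy between the separate, relaxed molecules of the two sides at PBE0-D3(BJ)/def2-TZVP//B3LYP-D3(BJ)/def2-SVP in the gas phase. The row closes with a -2.6 kcal/mol reaction energy in electronic energy between the separate, relaxed molecules of the two sides at ωB97M-V/def2-TZVP//B3LYP-D3(BJ)/def2-SVP in the gas phase.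

Go back to the barrier and take the levels in the same order, each one against the level of the geometry. What does the change of basis set do here? Set against B3LYP-D3(BJ)/def2-SVP, B3LYP-D3(BJ)/def2-TZVP//B3LYP-D3(BJ)/def2-SVP lowers the barrier, counted from the reactant at its lowest located minimum, by 2.2 kcal/mol, both in electronic energy in the gas phase. And the next functional, with its two basis sets? Set against B3LYP-D3(BJ)/def2-SVP, M06-2X/6-31G(d)//B3LYP-D3(BJ)/def2-SVP raises the barrier, counted from the reactant at its lowest located minimum, by 3.0 kcal/mol, both in electronic energy in the gas phase. For its partner, set against B3LYP-D3(BJ)/def2-SVP, M06-2X/def2-TZVP//B3LYP-D3(BJ)/def2-SVP raises the barrier, counted from the reactant at its lowest located minimum, by 1.5 kcal/mol, both in electronic energy in the gas phase. That leaves two levels to place. Set against B3LYP-D3(BJ)/def2-SVP, PBE0-D3(BJ)/def2-TZVP//B3LYP-D3(BJ)/def2-SVP moves the barrier, counted from the reactant at its lowest located minimum, by 0.6 kcal/mol, which counts as about the same, both in electronic energy in the gas phase. And for the last of them, set against B3LYP-D3(BJ)/def2-SVP, ωB97M-V/def2-TZVP//B3LYP-D3(BJ)/def2-SVP raises the barrier, counted from the reactant at its lowest located minimum, by 2.2 kcal/mol, both in electronic energy in the gas phase.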